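Start with what sits on the reacting atoms: `CO[C:7](=[S:5])[O:6][c:2]1ccc(-c2ccccc2)cc1>>CO[C:7]([S:5][c:2]1ccc(-c2ccccc2)cc1)=[O:6]`. C2 is a carbon of a benzene ring, and a phenyl group stands para to it on that ring. O6 joins C2 to C7. C7 carries a methoxy group and is doubly bonded to S5. On the right, S5 stands between C2 and C7, the methoxy group is still on C7, and O6 is doubly bonded to C7. So C2-S5 forms and C2-O6 breaks, while O6-C7 rises to a double bond and C7-S5 drops to a single bond.

The step drawn here, read from left to right, is a 1,3 shift of an aryl group from oxygen to sulfur in O-aryl thiono compounds.

What has to be known about this step? The saddle point and the minima on both sides were optimised at B3LYP-D3(BJ)/def2-SVP, and every other level here is a single point on those geometries. How high does the saddle point lie over the reactant, and how far does that number differ from level to level? Any answer has to name its terms. Here the level is B3LYP-D3(BJ)/def2-SVP in the gas phase, energies are told in electronic energy and a barrier is measured from the reactant at its lowest located minimum, save where something else is named.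

What does a change of basis set do to this barrier? In electronic energy in the gas phase, the change from B3LYP-D3(BJ)/def2-SVP to B3LYP-D3(BJ)/6-31G(d)//B3LYP-D3(BJ)/def2-SVP lowers the barrier, counted from the reactant at its lowest located minimum, by 1.2 kcal/mol. What does a change of functional do, on the same basis set? In electronic energy in the gas phase, the change from B3LYP-D3(BJ)/def2-SVP to PBE0-D3(BJ)/def2-SVP//B3LYP-D3(BJ)/def2-SVP moves the barrier, counted from the reactant at its lowest located minimum, by 0.9 kcal/mol: the two values count as about the same. And a change of both at once? In electronic energy in the gas phase, the change from B3LYP-D3(BJ)/def2-SVP to M06-2X/6-311+G(d,p)//B3LYP-D3(BJ)/def2-SVP raises the barrier, counted from the reactant at its lowest located minimum, by 3.4 kcal/mol.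

A shift alone leaves open where the barrier stands, and that has to be asked separately. The starting value is a barrier that comes to 43.9 kcal/mol above the reactant at its lowest located minimum, in electronic energy at B3LYP-D3(BJ)/def2-SVP in the gas phase. With the change of basis set, the calculation has a barrier that comes to 42.7 kcal/mol above the reactant at its lowest located minimum, in electronic energy at B3LYP-D3(BJ)/6-31G(d)//B3LYP-D3(BJ)/def2-SVP in the gas phase. With the change of functional, the figure is a barrier that comes to 44.8 kcal/mol above the reactant at its lowest located minimum, in electronic energy at PBE0-D3(BJ)/def2-SVP//B3LYP-D3(BJ)/def2-SVP in the gas phase. With both changed, the calculation arrives at a barrier that comes to 47.3 kcal/mol above the reactant at its lowest located minimum, in electronic energy at M06-2X/6-311+G(d,p)//B3LYP-D3(BJ)/def2-SVP in the gas phase.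

One question remains open: where does the product lie against the reactant, level by level? The starting value is a reaction energy that comes to -13.1 kcal/mol between the reactant and the product, each at its lowest located minimum, in electronic energy at B3LYP-D3(BJ)/def2-SVP in the gas phase. The change of basis set brings a reaction energy that comes to -13.5 kcal/mol between the reactant and the product, each at its lowest located minimum, in electronic energy at B3LYP-D3(BJ)/6-31G(d)//B3LYP-D3(BJ)/def2-SVP in the gas phase. The change of functional brings a reaction energy that comes to -13.2 kcal/mol between the reactant and the product, each at its lowest located minimum, in electronic energy at PBE0-D3(BJ)/def2-SVP//B3LYP-D3(BJ)/def2-SVP in the gas phase. With both changed, the figure is a reaction energy that comes to -13.7 kcal/mol between the reactant and the product, each at its lowest located minimum, in electronic energy at M06-2X/6-311+G(d,p)//B3LYP-D3(BJ)/def2-SVP in the gas phase.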